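Begin at the reactant end of the path, before any bond has started to change. Two separate molecules lie in front of you, and the whole step as drawn runs like this: `COc1ccc([C:7]#[N+:8][CH2-:6])cc1.NC(=O)[CH:9]=[CH2:4]>>COc1ccc([C:7]2=[N:8][CH2:6][CH2:4][C@@H:9]2C(N)=O)cc1`.

The step drawn here, read from left to right, is a 1,3-dipolar cycloaddition of a nitrile ylide to an alkene.

What is the left-hand molecule? It is the nitrile ylide, a chain of three heavy atoms that you read as C7, N8, C6. A triple bond is drawn at the aryl end of that chain, N8 bears a formal plus charge, and C6 bears a formal minus charge. Which groups sit on the chain? C6 is a bare methylene end with two hydrogens. C7 carries no hydrogen at all. Its one substituent is a benzene ring, and that ring has a methoxy group para to C7.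

And the partner? It is acrylamide, an alkene whose double bond is C9-C4. C4 is a terminal methylene with two hydrogens. C9 has one hydrogen and carries the carboxamide group, joined through its carbonyl carbon, with two hydrogens on the amide nitrogen.

Now, what has to happen to get from the left side to the right side? Two bonds form. C7-C9 forms between the aryl-bearing carbon and the amide-bearing carbon. C6-C4 forms between the two methylene ends. C9-C4 drops to a single bond. The triple bond at the aryl end of the chain is drawn as a double bond in the product, and the formal charges are gone.

What do you have at the far end of the path? The product holds a five-membered ring with one nitrogen in it. Going round that ring you pass C7, N8, C6, C4 and C9, and then you are back at C7. C7 still bears the aryl group and now has its double bond to N8. C9 still bears the carboxamide group and its one hydrogen, and it is drawn with a defined configuration. C6 and C4 are neighbouring methylene groups. Does anything leave? Nothing does: every heavy atom of both molecules ends up in the one product.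

At B3LYP-D3(BJ)/def2-SVP in the gas phase: electronic energies, counted from the complex of the two partners; a bond's progress is the share made of its change in Wiberg bond order between the path's two ends.

2.6 kcal/mol is the barrier, -64.8 kcal/mol the reaction energy.

The saddle point has C7-C9 at 2.56 Å (bond order 0.17) and C6-C4 at 2.39 Å (bond order 0.26).

On the mean the two forming bonds have come 20% of their way at the saddle point; the 166 steps of its class computed alike show a median of 23%, eight of ten between 17% and 27%: this step lies inside that span.

Cut in two at their median reaction energy, -61.9 kcal/mol, these steps part so: the more downhill half has its saddle points at a median of 22%, the other half at 24%: in this class the bonds have come less far at the saddle points of the more downhill steps; this step is of the more downhill half.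

The 87 classes computed alike, cut in three by their median reaction energies: in the most downhill third (-107.9 kcal/mol to -31.5 kcal/mol) the classes' saddle points lie at a median of 27%, in the middle third at 39%, in the third at the uphill end (-9.5 kcal/mol to +39.7 kcal/mol) at 51%; this step's class, at -61.9 kcal/mol, is of the first third; for related steps textbooks know this direction, the more downhill the earlier the saddle point, as the Hammond postulate. For steps of this kind the more reliable ωB97M-V/def2-TZVP puts the reaction energy about 8 kcal/mol lower than B3LYP-D3(BJ)/def2-SVP does, which would make it about -73 kcal/mol for this step. At ωB97M-V/def2-TZVP the median reaction energy for this step's class would be about -70 kcal/mol in place of -61.9 kcal/mol.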